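`CC[C:8](=[O:7])/[CH:6]=[C:2](/C)[O:1][C:4](=O)OC>>CC/[C:8]([O:7][C:4](=O)OC)=[CH:6]/[C:2](C)=[O:1]`

`CCS[C:4](=O)[O:1]/[C:2](C)=[CH:6]\[C:8](CC)=[O:7]>>CCS[C:4](=O)[O:7]/[C:8](CC)=[CH:6]\[C:2](C)=[O:1]`

Read from left to right, both reactions drawn here are of one class: each is a 1,5-shift of an acyl group between the two oxygens of an enol ester of a 1,3-dicarbonyl compound.

The single change between the two structures is the group on C4: the methoxy member carries a methoxy group there, bound through its oxygen, and the ethylthio member carries an ethylthio group, bound through its sulfur. The rest of the drawing is common to both. C4 also bears a doubly bonded oxygen and is joined to O1, which links this acyl group to the enol carbon C2. C2 carries a methyl group and is double-bonded to C6, and C6 is joined to the ketone carbon C8, which carries an ethyl group and the carbonyl oxygen O7. The bond changes are the same in both members: O7-C4 forms and O1-C4 breaks. In the same step, C8-C6 rises to a double bond, C2-O1 rises to a double bond, O7-C8 drops to a single bond and C6-C2 drops to a single bond. The varied group therefore stands directly on the atom that gains one bond and loses one, and its own link to that atom is drawn alike on both sides. Each product is again an enol ester, with the acyl group on O7: C8 is now the enol carbon and C2 the ketone carbon.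

The two barriers have one kind of zero: the reactant at its lowest located minimum; gaps of 1.0 kcal/mol or less are left uncalled; all barriers here are electronic energies from one level, B3LYP-D3(BJ)/def2-SVP; the geometries come from the gas phase for both media.

In the gas phase one finds a barrier of 17.1 kcal/mol for the methoxy member and of 18.8 kcal/mol for the ethylthio member: the two lie 1.7 kcal/mol apart, and the methoxy member has the lower barrier.

The methoxy member's barrier stands at 16.7 kcal/mol and the ethylthio member's at 17.8 kcal/mol in a conductor-like polarizable continuum model of acetonitrile; between the two lies a gap of 1.1 kcal/mol, the methoxy member being the lower.

With the change of medium the methoxy member's barrier moves by -0.4 kcal/mol and the ethylthio member's by -1.0 kcal/mol; the gap between the two, counted as the ethylthio member's barrier less the methoxy member's, changes from +1.7 kcal/mol to +1.1 kcal/mol, by 0.6 kcal/mol.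

Over 311 counted pairs, made of 235 reactions of this class, a gap moves by 0.3 kcal/mol in the median where a barrier moves by 0.5 kcal/mol (sizes alone), and by 0.8 kcal/mol or less in eight pairs of ten; among the 175 pairs with a called gap in the gas phase the order is the same in the conductor-like model of acetonitrile for 149, the other way round for none and too close to call for 26; the count holds this pair too.

With a further pair of the class in view, the gap in the gas phase carries over to the conductor-like model of acetonitrile as it is, within 0.8 kcal/mol in eight cases of ten; a barrier by itself moves by 0.5 kcal/mol in the median, more than a gap (0.3 kcal/mol) but less than twice as far; what is counted is how the change of medium carries through a pair, not the error of the continuum model.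

For this pair the gap's move is 0.6 kcal/mol: within the 0.8 kcal/mol of eight in ten; the methoxy member has the lower barrier in the gas phase and in the conductor-like model of acetonitrile alike: the order holds.

How often such an estimate holds was counted on some computed cases of the class; for further cases it may hold less often.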